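The tert-butyl member is `[N-:7]=[N+:5]=[O:6].CC(C)(C)[CH:8]=[CH2:1]>>CC(C)(C)[C@H:8]1[N:7]=[N:5][O:6][CH2:1]1`, and the acetyl(methyl)amino member is `[N-:7]=[N+:5]=[O:6].CC(=O)N(C)[CH:8]=[CH2:1]>>CC(=O)N(C)[C@@H:8]1[N:7]=[N:5][O:6][CH2:1]1`.

As drawn, from left to right, either reaction is a 1,3-dipolar cycloaddition of nitrous oxide to an alkene.

Both reactions start from the same molecule, nitrous oxide: a chain of three atoms with N5 in the middle bearing the positive charge, N7 at one end bearing the negative charge, and O6 at the other end. Both alkenes have a bare methylene end, C1, double-bonded to C8, and C8 carries one hydrogen and one further group. Two bonds form in both reactions: O6-C1 and N7-C8. C1-C8 drops to a single bond, and O6-N5 drops to a single bond. No bond breaks outright: C1 stays joined to C8, and O6 stays joined to N5. The one group that changes sits directly on C8, an atom that gains a bond. In the tert-butyl member, C8 is bonded to a carbon that carries three methyl groups. In the acetyl(methyl)amino member, C8 is bonded to a nitrogen that carries a methyl group and an acetyl group. Each product is a ring of five atoms, running C1, C8, N7, N5, O6, with a double bond between the two nitrogens. The varied group stays on C8, now a ring carbon between C1 and N7.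

Every barrier below is an electronic energy in the gas phase; one set of geometries, from B3LYP-D3(BJ)/def2-SVP, serves both levels; for either member a barrier is the height above the separated molecules; gaps of 1.0 kcal/mol or less are left uncalled.

The barriers at B3LYP/def2-SVP are 29.2 kcal/mol for the tert-butyl member and 32.7 kcal/mol for the acetyl(methyl)amino member: the tert-butyl member has the lower barrier, by 3.5 kcal/mol.

For the tert-butyl member the barrier at B3LYP-D3(BJ)/def2-SVP is 23.6 kcal/mol, for the acetyl(methyl)amino member it is 27.4 kcal/mol; the tert-butyl member's is the lower by 3.8 kcal/mol.

Between B3LYP/def2-SVP and B3LYP-D3(BJ)/def2-SVP the two barriers move by -5.6 kcal/mol (the tert-butyl member) and -5.3 kcal/mol (the acetyl(methyl)amino member); the gap between the two, counted as the acetyl(methyl)amino member's barrier less the tert-butyl member's, changes from +3.5 kcal/mol to +3.8 kcal/mol, by 0.3 kcal/mol.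

For the 245 pairs counted in this class, which 216 reactions make up, a barrier's move has a median size of 5.6 kcal/mol, a gap's move one of 0.4 kcal/mol, and eight of ten gaps move by no more than 0.8 kcal/mol; taken over the 124 pairs whose gap is called at B3LYP/def2-SVP: the same order at B3LYP-D3(BJ)/def2-SVP in 110, the other order in none, too close to call in 14; the class's count takes in this pair too.

As for a further pair of this class, the gap at B3LYP-D3(BJ)/def2-SVP is estimated as the gap at B3LYP/def2-SVP, plus or minus 0.8 kcal/mol in eight cases of ten; against a gap's 0.4 kcal/mol, a barrier's own median move is 5.6 kcal/mol: twice as much or more; these numbers are on the change of level alone, not on how true either level is.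

This pair's own move of the gap, 0.3 kcal/mol, lies within the 0.8 kcal/mol that covers eight cases of ten; and the order stands: the lower barrier is the tert-butyl member's at B3LYP/def2-SVP and at B3LYP-D3(BJ)/def2-SVP.

How often such an estimate holds was counted on some computed cases of the class; for further cases it may hold less often.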